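What path does the reaction `C/[N+:9]([CH2-:8])=[CH:4]/C.C[C:2]#[C:1]c1cccnc1>>C[N:9]1[CH2:8][C:1](c2cccnc2)=[C:2](C)[C@H:4]1C` take from its two partners to the ring, and how high does it climb?

At the reactant end stand `C/[N+:9]([CH2-:8])=[CH:4]/C` and `C[C:2]#[C:1]c1cccnc1`, with every bond as drawn. In the partner on the left, N9 carries a methyl group, bears the formal positive charge and is bonded to two carbons. One is C8, a methylene end with the formal negative charge. The other is C4, which bears a methyl group and is double-bonded to N9. In the partner on the right, C1 and C2 are joined by a triple bond; C2 carries a methyl group and C1 carries a pyridine ring.

As drawn, from left to right, this step is a 1,3-dipolar cycloaddition of an azomethine ylide to an alkyne.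

Comparing the two sides of the drawing, two bonds must form, C4-C2 and C8-C1, and they close a ring of five atoms: N9, C8, C1, C2 and C4. C4-N9 drops to a single bond. C1 and C2 are joined by a double bond in the drawn product, with the pyridine ring still on C1 and the methyl group still on C2. N9 keeps its methyl group and stands in the ring between C8 and C4.

Three things are open: where the transition state lies, how high it stands, and how far the forming bonds have changed there.

The setting, unless another is named: electronic energy, B3LYP-D3(BJ)/def2-SVP, the gas phase, with a barrier measured from the complex of the two partners. Throughout, bond orders are Wiberg bond orders in the IAO basis.

Where does the transition state lie? The transition state is reached at 28% of the stretch of the path in which the bonds change.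

The atoms to look at there are C4 with C2, and C8 with C1. 28% into the stretch of the path in which the bonds change, the electronic energy at B3LYP-D3(BJ)/def2-SVP in the gas phase stands at 5.8 kcal/mol above the complex of the two partners; C4-C2 is 2.36 Å long (bond order 0.25), C8-C1 is 2.59 Å long (0.18).

How high is the transition state? The calculation gives a barrier of 5.8 kcal/mol at B3LYP-D3(BJ)/def2-SVP in the gas phase, in electronic energy, above the complex of the two partners. Beside it stands a barrier of 7.8 kcal/mol at ωB97M-V/def2-TZVP//B3LYP-D3(BJ)/def2-SVP in the gas phase, in electronic energy, above the complex of the two partners.

How far have the forming bonds changed at this saddle point? The two forming bonds have made 21% of their change in bond order at the transition state, on average: by that measure (under 40% early, over 60% late) it is early; where it lies on the way, in per cent of the stretch, is another measure.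

Along the path the bonds change in one stage.

Next, the same atoms again: C4 with C2, and C8 with C1. 98% into the stretch of the path in which the bonds change, the electronic energy at B3LYP-D3(BJ)/def2-SVP in the gas phase stands at 52.8 kcal/mol below the complex of the two partners; C4-C2 is 1.56 Å long (bond order 0.95), C8-C1 is 1.59 Å long (0.94).

At 98% of that stretch the path is not yet at its end: the energy there lies 21.3 kcal/mol above the minimum at the product end of the path. For the whole step the calculation finds a -74.1 kcal/mol reaction energy at B3LYP-D3(BJ)/def2-SVP in the gas phase, in electronic energy, between the minima at the two ends of the path.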